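The same two molecules start all four paths: the diene `CC/[CH:8]=[CH:5]/[CH:6]=[CH2:3]` and the alkene `N#C/[CH:1]=[CH:2]/Cl`. On the alkene, the cyano group stands on C1 and the chlorine on C2; on the diene, the ethyl group stands on C8. Every path closes a ring of six carbons. Two new bonds form, C6-C5 rises to a double bond, and C3-C6, C5-C8 and C1-C2 drop to a single bond.

What differs is which ends meet. On the meta paths C3-C1 and C8-C2 form, and the carbon with the ethyl group ends up bonded to the carbon with the chlorine. On the ortho paths C3-C2 and C8-C1 form, and the carbon with the ethyl group ends up bonded to the carbon with the cyano group. Exo and endo make the same bonds and differ by name and by the stereocentres drawn in the product. Exo meta leads to `CC[C@H]1C=CC[C@H](C#N)[C@H]1Cl`, endo ortho to `CC[C@@H]1C=CC[C@@H](Cl)[C@@H]1C#N`, exo ortho to `CC[C@@H]1C=CC[C@H](Cl)[C@H]1C#N` and endo meta to `CC[C@H]1C=CC[C@@H](C#N)[C@@H]1Cl`.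

A chemist planning this reaction has three questions. How far has each new bond come at its transition state? How high is each barrier? Does the choice of ends, or of exo and endo, separate the paths?

Each transition state holds a ring of six reacting atoms. For everything on bond progress and charge here, the charges are IAO charges and the bond orders are of Wiberg's kind, in the IAO basis, at B3LYP-D3(BJ)/def2-SVP. To begin with the overall position, the transition state is early in all four paths. Take the new bonds path by path: C3-C1 has covered 31% of the way to its product bond order at the transition state of the exo meta path, and C8-C2 has covered 39% of the way to its product bond order. Moving on, C3-C2 has covered 41% of the way to its product bond order at the transition state of the endo ortho path, and C8-C1 has covered 28% of the way to its product bond order. Turning to the third pair, C3-C2 has covered 43% of the way to its product bond order at the transition state of the exo ortho path, and C8-C1 has covered 27% of the way to its product bond order. For the fourth pair, C3-C1 has covered 34% of the way to its product bond order at the transition state of the endo meta path, and C8-C2 has covered 37% of the way to its product bond order. Put those two bonds next to each other, and C8-C2 and C3-C1 are about equally far along at the transition state of the endo meta path.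

Now the climb itself. Unless something else is named, an energy here is an electronic energy at ωB97M-V/def2-TZVP on geometries from B3LYP-D3(BJ)/def2-SVP in the gas phase, and a barrier is counted from the separated molecules. Across the four paths, in rising order of the barrier in electronic energy above the separated molecules at ωB97M-V/def2-TZVP//B3LYP-D3(BJ)/def2-SVP in the gas phase: the exo ortho path, 18.3 kcal/mol, and the endo meta path, 19.1 kcal/mol, and the exo meta path, 19.1 kcal/mol, and the endo ortho path, 19.2 kcal/mol, about the same. The spread is a range of 0.9 kcal/mol between the lowest and the highest value of the barrier in electronic energy above the separated molecules at ωB97M-V/def2-TZVP//B3LYP-D3(BJ)/def2-SVP in the gas phase in the series. Comparing exo ortho with endo meta, the barrier in electronic energy above the separated molecules at ωB97M-V/def2-TZVP//B3LYP-D3(BJ)/def2-SVP in the gas phase of the endo meta path and that of the exo ortho path lie 0.8 kcal/mol apart, which counts as about the same. The exo ortho path and the endo meta path lie too close to name a winner.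

What charge do the alkene carbons C1 and C2 carry at each transition state? The computed structures show C1 with a charge of -0.21 e at the transition state of the exo meta path and C2 with a charge of -0.12 e. Next come C1 with a charge of -0.21 e at the transition state of the endo ortho path and C2 with a charge of -0.11 e. Then come C1 with a charge of -0.22 e at the transition state of the exo ortho path and C2 with a charge of -0.10 e. Alongside those stand C1 with a charge of -0.19 e at the transition state of the endo meta path and C2 with a charge of -0.14 e.

And the products, measured against the starting molecules? The calculation has a reaction energy of -48.6 kcal/mol in electronic energy between the separate, relaxed molecules of the two sides at ωB97M-V/def2-TZVP//B3LYP-D3(BJ)/def2-SVP in the gas phase on the exo meta path. Next comes a reaction energy of -48.9 kcal/mol in electronic energy between the separate, relaxed molecules of the two sides at ωB97M-V/def2-TZVP//B3LYP-D3(BJ)/def2-SVP in the gas phase on the endo ortho path. Then comes a reaction energy of -48.0 kcal/mol in electronic energy between the separate, relaxed molecules of the two sides at ωB97M-V/def2-TZVP//B3LYP-D3(BJ)/def2-SVP in the gas phase on the exo ortho path. Beside those stands a reaction energy of -47.5 kcal/mol in electronic energy between the separate, relaxed molecules of the two sides at ωB97M-V/def2-TZVP//B3LYP-D3(BJ)/def2-SVP in the gas phase on the endo meta path.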